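The forecaster thought first of a shift of one carbon from nitrogen to the neighbouring carbon. I follow that thought with the structures in front of me. The starting molecule is `CC(C)=[N+]([O-])C(C)C`. The product is `CC(C)C(C)(C)N=O`. With labels the step reads `C[C:9](C)=[N+:1]([O-:8])[CH:5](C)C>>C[C:9](C)([N:1]=[O:8])[CH:5](C)C`. C5 is the carbon of the isopropyl group and it sits on N1. N1 carries the formal positive charge, O8 the negative one. C9 bears two methyl groups. I commit to the bookkeeping: C5-N1 breaks, C9-C5 forms. In the product both formal charges are gone.

Now the reasoning from the structures alone. The forecaster pictured C5 bridging N1 and C9 in a three-membered arrangement. It reasoned that the oxygen lone pair is delocalised into the iminium part of the starting molecule, and that this stabilisation would have to be given up as the bridge forms. The forecaster thought that the migrating carbon would carry some positive charge in the bridge, and that its two methyl groups should help it to bear that. The forecaster argued that the methyl groups on C9 would help that carbon to receive the group. It reasoned that the tight three-centre geometry and the lost delocalisation would still keep the cost up. For the geometry, the forecaster expected both partial bonds to be stretched to a similar extent. The forecaster judged that neither side of the reaction should be clearly the more stable one, so the saddle point would lie in the middle of the path.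

That is the forecast. I move on to the calculation, geometry before energy.

I take the breaking bond. The optimised reactant has C5-N1 measuring 1.50 Å at the reactant end of the path. At the saddle point I find C5-N1 measuring 2.10 Å at the transition state. On this distance, the forecast of 1.95 Å for C5-N1 came out 0.15 Å too short, which counts as a hit.

Then the new bond. The saddle point shows C9-C5 measuring 2.33 Å. The forecast of 2.05 Å for C9-C5 came out 0.28 Å too short. For reference, the finished bond appears as C9-C5 measuring 1.56 Å at the product end of the path.

How far has each bond come? A convention is needed here: charges are IAO charges and bond orders are Wiberg bond orders in the IAO basis, at B3LYP-D3(BJ)/def2-SVP. In these terms, C5-N1 has covered 67% of the way to its product bond order at the transition state, and C9-C5 has covered 32% of the way to its product bond order. I also note that on average the two forming and breaking bonds stand at 49% of their change in bond order. Where the saddle point lies on the path: the blind forecast that the transition state would be central holds: the transition state is central.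

Only the height is left. The convention once: unless something else is named, an energy here is an electronic energy at ωB97M-V/def2-TZVP on geometries from B3LYP-D3(BJ)/def2-SVP in the gas phase, and a barrier is counted from the minimum at the reactant end of the path. The two ends of the path are separated by a reaction energy of 5.8 kcal/mol in electronic energy between the minima at the two ends of the path at ωB97M-V/def2-TZVP//B3LYP-D3(BJ)/def2-SVP in the gas phase. At this level the two sides lie further apart in energy than the forecaster expected, with the reactant the more stable. The climb comes out as a barrier of 54.5 kcal/mol in electronic energy above the minimum at the reactant end of the path at ωB97M-V/def2-TZVP//B3LYP-D3(BJ)/def2-SVP in the gas phase. Set against that number, the blind forecast of 45.0 kcal/mol for the barrier in electronic energy above the minimum at the reactant end of the path at ωB97M-V/def2-TZVP//B3LYP-D3(BJ)/def2-SVP in the gas phase came out 9.5 kcal/mol too low.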